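What happens when methyl vinyl ether meets this nitro ester, and how high is the barrier for that step?

Start with the groups on the reacting atoms, as the reaction is drawn: `COC(=O)[N+:8](=[O:9])[O-:6].CO[CH:3]=[CH2:1]>>COC(=O)[N:8]1[O:9][CH2:1][C@H:3](OC)[O:6]1`. In the left partner N8 bears O9 and O6 and is joined directly to the carbonyl carbon of a methyl ester group. N8 carries a formal positive charge, O6 carries a formal negative one, and O9 is drawn with a double bond to N8. In the right partner C1 and C3 are joined by a double bond. C3 bears one hydrogen and a methoxy group, and C1 is a plain methylene end with two hydrogens.

Now read the right side of the arrow. In the product O9 is bonded to C1 and O6 is bonded to C3, so two bonds form in this step, O9-C1 and O6-C3. Both oxygens stay on N8. Count round the product: N8, O9, C1, C3, O6 and back to N8 make a ring of five atoms. The drawn product bears no formal charges, O9-N8 drops to a single bond and C1-C3 drops to a single bond. C3 is drawn as a stereocentre in the product, bearing O6, C1, the methoxy group and one hydrogen.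

At the transition state the reacting atoms form a ring of five atoms, and the shape is endo.

No structure was relaxed in a solvent: each number there rests on single points at the gas-phase geometries and is set against the gas phase; energies are electronic, at B3LYP-D3(BJ)/def2-SVP, the barrier counted from the complex of the two partners; 0.5 kcal/mol or less counts as about the same. For this step the calculation finds a barrier of 21.2 kcal/mol in the gas phase. C3 keeps its methoxy group in the product. With the conductor-like model, acetonitrile lowers the barrier by 1.1 kcal/mol; toluene lowers it by 0.5 kcal/mol: the second counts as about the same as in the gas phase. The ester group stays on N8 in the product as drawn. With SMD, acetonitrile lowers the barrier by 1.2 kcal/mol; toluene lowers it by 0.7 kcal/mol. Which of the two continuum models is used, the conductor-like one or SMD, moves the barrier by no more than 0.5 kcal/mol for either solvent. The charges are IAO charges. The labelled atoms are, as drawn, N8, O9 and O6 of the nitro group and C1 and C3 of the vinyl group; O9-C1 and O6-C3 form at them, and O9-N8 and C1-C3 each drop to a single bond. At the transition state the labelled atoms bear 0.28 e less charge, signs aside, than at the reactant end of the path. Take 100 steps computed alike whose labelled atoms bear over 0.10 e less charge, signs aside, at the transition state: acetonitrile in the conductor-like model lowers the barrier in 31 of them, leaves it about the same in 36 and raises it in 33; this step is among the 31 with the lower barrier; in SMD acetonitrile lowers this step's barrier.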